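Which bonds have to be made and broken in `CCC[C:1]#[N+:5][N-:2][CH:4]=[CH2:7]>>CCC[C:1]1=[N:5][N:2]=[CH:4][CH2:7]1`?

The step drawn here, read from left to right, is a 1,5-electrocyclisation of an N-vinyl nitrile imine.

C1-C7 forms, and it is the one new bond; the drawing shows no pair of atoms losing their bond outright. C1-N5, triple on the left, is a double bond on the right. N2-C4 rises to a double bond, and C4-C7 drops to a single bond. The reactant is an open chain: C1 is triply bonded to N5, which bears a formal positive charge; N5 is joined to N2, which bears a formal negative charge; and N2 carries a vinyl group through C4. The product has no formal charges and is a five-membered ring of C1, N5, N2, C4 and C7, with its two nitrogen atoms adjacent. The atoms that close the ring are C1, which bears a propyl group, and C7, the methylene end of the vinyl group.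

The comparison is of electronic energies in the gas phase; reaction energies are differences between the reactant and the product, each at its lowest located minimum; both levels are run on one set of geometries, from B3LYP-D3(BJ)/def2-SVP.

This step's reaction energy reads -36.1 kcal/mol at B3LYP/def2-SVP and -36.5 kcal/mol at B3LYP-D3(BJ)/def2-SVP; that is a shift of -0.4 kcal/mol.

Among the 133 steps counted for this class, the same change of level shifts the reaction energy by -1.5 kcal/mol in the median, by -2.1 kcal/mol to -0.7 kcal/mol in eight of ten; this step is among those counted and lies over that span.

Given a further step of the class, the class's rule gives that step's reaction energy at B3LYP-D3(BJ)/def2-SVP as the one at B3LYP/def2-SVP less 1.5 kcal/mol, give or take 0.8 kcal/mol (how far that span reaches from its median); what the margin covers is the shift's spread among the counted steps, not the error of either level.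

On this step: -36.1 kcal/mol less 1.5 kcal/mol gives -37.6 kcal/mol; the value computed at B3LYP-D3(BJ)/def2-SVP is -36.5 kcal/mol, 1.1 kcal/mol away, outside the margin. This step's reaction energy is better taken from ωB97M-V/def2-TZVP, which on the same geometries gives -47.9 kcal/mol.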